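Notes to self on this one. The forecaster had the structures, the bonds that change, the level, the medium and what was asked; it had no number from the calculation.

The reaction as drawn: `c1(Cn2ccc3[c:8](nc(N)nc23)[Cl:3])ncc(c(OC)c1C)C.[NH:2]1CCCC1>>c1(N)nc2c([c:8](n1)[NH+:2]1CCCC1)ccn2Cc1c(c(c(C)cn1)OC)C.[Cl-:3]`

As drawn, the step is an attack of a neutral amine on a chlorine-bearing heteroaryl carbon.

Reading the drawing: the substrate has a six-membered ring with two ring nitrogens, fused to a five-membered ring with one nitrogen. An amino group sits on the carbon between the two ring nitrogens. A methylene links the nitrogen of the five-membered ring to a pyridine that carries a methoxy group and two methyl groups. C8 is the ring carbon bearing Cl3, and N2 is the nitrogen of the pyrrolidine. C8-N2 forms and C8-Cl3 breaks. In the product N2 keeps its hydrogen and carries a positive charge, and chloride is a separate anion.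

Now the forecaster's reasoning. The forecaster reasoned that the step had to separate charge with no base to remove the proton. It expected a strongly charge-separated transition state that would cost energy. The forecaster thought that the ring nitrogens would activate C8 by accepting negative charge. It argued that the amino group and the fused pyrrole ring would weaken that activation by donating electrons. The forecaster pictured the N-H bond of the attacking amine leaning toward the departing chloride, and it reasoned that this contact would offset part of the cost. The forecaster judged that charge separation would dominate the barrier even so. It reasoned that a high-energy ion pair as product would make the transition state late. It expected C8-N2 to be substantially formed at that point, with C8-Cl3 clearly stretched.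

On to the calculation.

Energies and geometries were taken from a neural network potential, OrbMol v2.

The measure is gas-phase electronic energy, from the separated molecules, if nothing else is said.

Height comes first: the calculation arrives at a barrier that comes to 10.4 kcal/mol. The blind forecast of 35.0 kcal/mol for the barrier came out 24.6 kcal/mol too high. The barrier is that of a single initial conformer.

Next, the geometry. GFN2-xTB yielded both the charges and the Wiberg bond orders.

On the nitrogen side, the product has C8-N2 at 1.45 Å at the path's end. The saddle point carries a C8-N2 bond order of 0.52 at the saddle and a C8-N2 distance of 1.77 Å at the saddle point. The forecast of 1.75 Å for C8-N2 lay 0.02 Å too short.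

On the chlorine side, the reactant has C8-Cl3 measuring 1.74 Å at the path's reactant end. The saddle point carries a C8-Cl3 bond order of 0.82 in the transition structure and a C8-Cl3 distance of 1.85 Å at the transition state. The forecast of 2.35 Å for C8-Cl3 was 0.50 Å too long. The potential stands in for ωB97M-V with def2-TZVPD. To match DFT on steps of this kind, the energy of the saddle point was lowered by three tenths of a kcal/mol.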